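`O=c1o[cH:9][cH:2][cH:1][cH:4]1.CS(=O)(=O)/[CH:7]=[CH:5]/C>>CS(=O)(=O)[C@H:7]1[C@@H:4]2C(=O)O[C@@H:9]([CH:2]=[CH:1]2)[C@@H:5]1C`

`O=c1o[cH:9][cH:2][cH:1][cH:4]1.COB(OC)/[CH:7]=[CH:5]/C>>COB(OC)[C@@H:7]1[C@H:4]2C(=O)O[C@H:9]([CH:2]=[CH:1]2)[C@H:5]1C`

Taken from left to right as drawn, the one reaction is a Diels-Alder reaction of a 2-pyrone with an alkene and so is the other.

One group separates the two reactions: the methylsulfonyl member carries a methylsulfonyl group on C7, and the dimethoxyboryl member carries a dimethoxyboryl group on that atom. In each member the left-hand side holds two molecules. One is the pyrone, whose six-membered ring runs through the carbonyl carbon, the ring oxygen, C9, C2, C1 and C4, with double bonds drawn at C2-C9 and C4-C1. The other is an alkene with a double bond at C7-C5 and a methyl group on C5. The right-hand side of each member is a single bicyclic molecule. It has two bonds that the left-hand side lacks, C4-C7 and C9-C5. No bond breaks. C2-C9, C4-C1 and C7-C5 each drop to a single bond, and C1-C2 rises to a double bond. The new bonds close a six-membered carbon ring of C4, C1, C2, C9, C5 and C7, and the carbonyl carbon and ring oxygen of the pyrone bridge C4 and C9 in it. The changed group sits on C7 on each side, directly on an atom whose bonds change. On the left-hand side it stands on one end of the C7-C5 double bond. On the right-hand side it stands on a ring carbon bonded to C4 and C5, next to both of these atoms, and C9 lies further off.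

The four numbers rest on the structures optimised at B3LYP-D3(BJ)/def2-SVP; neither the kind of energy nor the medium changes: each number is an electronic reaction energy in the gas phase; a difference of 1.0 kcal/mol or less is too close to call; above that, the lower reaction energy is the more negative or less positive one; either member's reaction energy is a difference between the separate, relaxed molecules of the two sides: right-hand side less left-hand side.

At B3LYP-D3(BJ)/def2-SVP the methylsulfonyl member shows a reaction energy of -29.1 kcal/mol, the dimethoxyboryl member one of -22.8 kcal/mol: the methylsulfonyl member is lower in reaction energy by 6.3 kcal/mol.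

The methylsulfonyl member has a reaction energy of -19.8 kcal/mol at B3LYP-D3(BJ)/def2-TZVP, the dimethoxyboryl member one of -15.9 kcal/mol; the two differ by 3.9 kcal/mol, with the methylsulfonyl member the lower.

On paper, the dimethoxyboryl member's reaction forwards and the methylsulfonyl member's backwards add up to an exchange, whose energy is the dimethoxyboryl member's reaction energy less the methylsulfonyl member's.

From B3LYP-D3(BJ)/def2-SVP to B3LYP-D3(BJ)/def2-TZVP, +9.3 kcal/mol is the shift of the methylsulfonyl member's reaction energy and +6.9 kcal/mol that of the dimethoxyboryl member's; the difference was +6.3 kcal/mol and becomes +3.9 kcal/mol: a change of 2.4 kcal/mol.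

For 178 pairs from 125 reactions of the class, by size, reaction energies shift by 6.5 kcal/mol in the median and differences change by 0.4 kcal/mol; eight in ten differences change by no more than 0.8 kcal/mol; a lower member can be named at B3LYP-D3(BJ)/def2-SVP in 124 pairs: at B3LYP-D3(BJ)/def2-TZVP the same member is lower in 114, the other in none, and the call is too close in 10; this pair is part of that count.

In the case of one more pair from this class, no correction is applied: the difference at B3LYP-D3(BJ)/def2-SVP is taken over at B3LYP-D3(BJ)/def2-TZVP, and eight times out of ten that misses by 0.8 kcal/mol or less; in 114 of the 124 ranked pairs the lower member stays the same; one reaction energy alone shifts by 6.5 kcal/mol in the median, at least double the 0.4 kcal/mol of a difference; the 0.8 kcal/mol reflects how the differences scatter, not how accurate either level is.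

In this pair the difference changes by 2.4 kcal/mol, outside the rule's 0.8 kcal/mol; and the methylsulfonyl member keeps the lower reaction energy from B3LYP-D3(BJ)/def2-SVP to B3LYP-D3(BJ)/def2-TZVP.

How often such an estimate holds was counted on some computed cases of the class; for further cases it may hold less often.

With the geometries unchanged, a better level, ωB97M-V/def2-TZVP, gives reaction energies of -30.8 kcal/mol for the methylsulfonyl member and -27.6 kcal/mol for the dimethoxyboryl member.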